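Notes to self on the nitrile oxide plus acrylate case, starting from the drawings. The one partner is `C[C:2]#[N+:7][O-:6]`: C2 carries a methyl group and is triply bonded to N7, which bears the formal positive charge, and O6 at the end bears the negative one. The other partner is `COC(=O)[C:1](SC)=[CH2:5]`: C1 is the substituted alkene carbon, holding both the methylthio group and the methyl ester group, while C5 is a plain methylene end. The product is `COC(=O)[C@:1]1(SC)[O:6][N:7]=[C:2](C)[CH2:5]1`, a ring of five atoms as drawn, with C1 now a stereocentre attached to O6, sulfur, the ester carbon and C5.

Bookkeeping of the bonds. C2-C5 forms and O6-C1 forms. C5-C1 drops to a single bond, and the triple bond C2-N7 becomes a double bond in the drawn product. So the methyl-bearing carbon of the nitrile oxide goes to the methylene end, and the oxygen goes to the carbon that has the two substituents. At the saddle point the reacting atoms make a ring of five atoms, and the ester carbonyl group is s-trans to the reacting double bond beside it.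

Questions to carry along the path. Where in the stretch of bond change does the transition state lie? How high is it? Do the two new bonds close in step, or does one of them run in front? How does the ring look once the energy has passed below the starting complex?

Conventions, so I can read these notes again in a year: by bond order is meant the Wiberg bond order in the IAO basis, and unless something else is named, an energy here is an electronic energy at B3LYP-D3(BJ)/def2-SVP in the gas phase, and a barrier is counted from the complex of the two partners.

Start at the top of the profile and look at the two gaps across which the partners meet, the carbon-carbon one at the methylene end and the oxygen-carbon one at the substituted carbon. In the calculation, 24% into the stretch of the path in which the bonds change, the electronic energy at B3LYP-D3(BJ)/def2-SVP in the gas phase stands at 10.9 kcal/mol above the complex of the two partners; C2-C5 is 2.13 Å long (bond order 0.32), O6-C1 is 2.58 Å long (0.13). As for the place of the saddle point, the transition state comes at 24% of the stretch of the path in which the bonds change.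

The height of the climb, then. The path's own level gives a barrier in electronic energy above the complex of the two partners at B3LYP-D3(BJ)/def2-SVP in the gas phase that comes to 10.9 kcal/mol. A single point on the same geometry yields a barrier in electronic energy above the complex of the two partners at ωB97M-V/def2-TZVP//B3LYP-D3(BJ)/def2-SVP in the gas phase that comes to 14.6 kcal/mol.

Next thing to look at is the product side of the path, again with an eye on the same two contacts and on what each bond order has become. Computed there, 74% into the stretch of the path in which the bonds change, the electronic energy at B3LYP-D3(BJ)/def2-SVP in the gas phase stands at 13.0 kcal/mol below the complex of the two partners; C2-C5 is 1.55 Å long (bond order 0.93), O6-C1 is 2.00 Å long (0.53).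

That leaves the question of sequence for the two new bonds, and on this the bond orders followed over the whole stretch speak: along the path O6-C1 lags behind C2-C5.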